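In `COc1ccccc1[C@@:3]1(C)[CH2:9][C:4](=O)[N:7]1C>>COc1ccccc1[C:3](C)=[CH2:9].C[N:7]=[C:4]=O` the bonds that have to break are C9-C4 and C3-N7, and no bond forms between atoms that were unbonded. C3-C9 rises to a double bond, and N7-C4 rises to a double bond. C3, C9, C4 and N7 make up a four-membered ring in the reactant: C3 carries a methyl group and the methoxyphenyl ring, N7 carries a methyl group, and C4 carries the carbonyl oxygen. As drawn, from left to right, this step is a [2+2] cycloreversion of a beta-lactam to an alkene and an isocyanate.

What is a barrier for this step worth when it comes from one level alone? The saddle point and the minima on both sides were optimised at B3LYP-D3(BJ)/def2-SVP, and each other level here is a single point on those structures. Three things have to be known. How high is the barrier at each level? How far does each one stand from the geometry's own level? What reaction energy does each level give?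

Here the level is B3LYP-D3(BJ)/def2-SVP in the gas phase, energies are told in electronic energy and a barrier is measured from the reactant at its lowest located minimum, save where something else is named.

Start with the geometry's own level: what does it take to reach the saddle point? The calculation finds a barrier of 45.7 kcal/mol at B3LYP-D3(BJ)/def2-SVP in the gas phase, in electronic energy, above the reactant at its lowest located minimum. And what separates the two sides? This step carries a reaction energy of 19.3 kcal/mol at B3LYP-D3(BJ)/def2-SVP in the gas phase, in electronic energy, between the separate, relaxed molecules of the two sides.

Now change the method and keep the basis set: what does PBE0-D3(BJ)/def2-SVP say? On those geometries it gives a barrier of 52.9 kcal/mol at PBE0-D3(BJ)/def2-SVP//B3LYP-D3(BJ)/def2-SVP in the gas phase, in electronic energy, above the reactant at its lowest located minimum. For the two sides it brings a reaction energy of 27.7 kcal/mol at PBE0-D3(BJ)/def2-SVP//B3LYP-D3(BJ)/def2-SVP in the gas phase, in electronic energy, between the separate, relaxed molecules of the two sides. Measured against the starting level, from B3LYP-D3(BJ)/def2-SVP to PBE0-D3(BJ)/def2-SVP//B3LYP-D3(BJ)/def2-SVP the barrier, counted from the reactant at its lowest located minimum, rises by 7.2 kcal/mol; both barriers are in electronic energy in the gas phase.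

The next two levels share one basis set, so they can be taken as a pair. What comes from ωB97M-V/def2-TZVP? On the same geometries it gives a barrier of 51.0 kcal/mol at ωB97M-V/def2-TZVP//B3LYP-D3(BJ)/def2-SVP in the gas phase, in electronic energy, above the reactant at its lowest located minimum. The two sides stand at a reaction energy of 19.8 kcal/mol at ωB97M-V/def2-TZVP//B3LYP-D3(BJ)/def2-SVP in the gas phase, in electronic energy, between the separate, relaxed molecules of the two sides. The shift needs stating too: from B3LYP-D3(BJ)/def2-SVP to ωB97M-V/def2-TZVP//B3LYP-D3(BJ)/def2-SVP the barrier, counted from the reactant at its lowest located minimum, rises by 5.3 kcal/mol; both barriers are in electronic energy in the gas phase.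

And its partner, ωB97X-D/def2-TZVP? On those geometries it gives a barrier of 51.2 kcal/mol at ωB97X-D/def2-TZVP//B3LYP-D3(BJ)/def2-SVP in the gas phase, in electronic energy, above the reactant at its lowest located minimum. The two sides come with a reaction energy of 18.2 kcal/mol at ωB97X-D/def2-TZVP//B3LYP-D3(BJ)/def2-SVP in the gas phase, in electronic energy, between the separate, relaxed molecules of the two sides. Here too the shift has to be read off: from B3LYP-D3(BJ)/def2-SVP to ωB97X-D/def2-TZVP//B3LYP-D3(BJ)/def2-SVP the barrier, counted from the reactant at its lowest located minimum, rises by 5.5 kcal/mol; both barriers are in electronic energy in the gas phase.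

One level remains, M06-2X/6-311+G(d,p), with a basis set of its own. What does it give? On the same geometries it brings a barrier of 49.6 kcal/mol at M06-2X/6-311+G(d,p)//B3LYP-D3(BJ)/def2-SVP in the gas phase, in electronic energy, above the reactant at its lowest located minimum. The two sides stand at a reaction energy of 19.1 kcal/mol at M06-2X/6-311+G(d,p)//B3LYP-D3(BJ)/def2-SVP in the gas phase, in electronic energy, between the separate, relaxed molecules of the two sides. The last question is the distance from the starting level: from B3LYP-D3(BJ)/def2-SVP to M06-2X/6-311+G(d,p)//B3LYP-D3(BJ)/def2-SVP the barrier, counted from the reactant at its lowest located minimum, rises by 3.9 kcal/mol; both barriers are in electronic energy in the gas phase.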